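What sits on the reacting atoms? The drawing has to answer that: `CC(=O)O[C:5]1=[CH:8][C:3](=O)[C@H:2]1F>>CC(=O)O/[C:5]([CH:8]=[C:3]=O)=[CH:2]\F`. The four-membered ring runs through C5, C8, C3 and C2. C2 carries the fluorine and a hydrogen. C3 is the carbonyl carbon, C8 carries a hydrogen, and C5 carries the oxygen of the ester group, whose acetyl part stands outside the ring. Which bonds must change? C3-C2 breaks, and it is the one bond that goes. C3-C8 rises to a double bond, C5-C2 rises to a double bond, and C8-C5 drops to a single bond. As drawn, from left to right, this step is an electrocyclic ring opening of a cyclobutenone to a vinylketene.

What could one anticipate from that drawing alone? The forecaster reasoned that the fluorine on C2 would turn outward during the opening. It reasoned that this outward motion should lower the barrier. The forecaster thought that the ester oxygen on C5 would ease the climb a little further through conjugation with the new double bond. The forecaster argued that losing the ring should pay for forming the ketene, and that the two terms would roughly cancel. It expected the new conjugation to help only slightly, which would leave the step somewhat uphill.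

A number means something only once its reference is fixed. The level is ωB97M-V/def2-TZVP//B3LYP-D3(BJ)/def2-SVP in the gas phase and the energies are given in electronic energy, unless something else is named; a barrier is counted from the reactant at its lowest located minimum. How high, then, is the saddle point? The calculation finds a 25.9 kcal/mol barrier in electronic energy above the reactant at its lowest located minimum at ωB97M-V/def2-TZVP//B3LYP-D3(BJ)/def2-SVP in the gas phase. The blind forecast of 26.0 kcal/mol for the barrier in electronic energy above the reactant at its lowest located minimum at ωB97M-V/def2-TZVP//B3LYP-D3(BJ)/def2-SVP in the gas phase came out 0.1 kcal/mol too high, which counts as a hit.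

Is the answer tied to the reactant's lowest minimum? The path has a minimum of its own at its reactant end. From there the calculation counts a 25.9 kcal/mol barrier in electronic energy above the minimum at the reactant end of the path at ωB97M-V/def2-TZVP//B3LYP-D3(BJ)/def2-SVP in the gas phase.

What happens to the number when the functional and the basis set change on fixed structures? On the geometries optimised at B3LYP-D3(BJ)/def2-SVP, the saddle point's and those of the minima on both sides, the barrier in electronic energy above the reactant at its lowest located minimum in the gas phase comes to 21.9 kcal/mol at B3LYP-D3(BJ)/def2-SVP, 21.2 kcal/mol at B3LYP-D3(BJ)/def2-TZVP, 25.5 kcal/mol at M06-2X/6-311+G(d,p) and 25.9 kcal/mol at ωB97M-V/def2-TZVP. The comparison with the geometry's own level needs asking as well. One comparison keeps the functional: in electronic energy in the gas phase, the change from B3LYP-D3(BJ)/def2-SVP to B3LYP-D3(BJ)/def2-TZVP//B3LYP-D3(BJ)/def2-SVP moves the barrier, counted from the reactant at its lowest located minimum, by 0.7 kcal/mol, which counts as about the same. The other changes the functional as well: in electronic energy in the gas phase, the change from B3LYP-D3(BJ)/def2-SVP to M06-2X/6-311+G(d,p)//B3LYP-D3(BJ)/def2-SVP raises the barrier, counted from the reactant at its lowest located minimum, by 3.6 kcal/mol.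

Where does the step lead, and what does arriving there cost? The step carries a reaction energy in electronic energy between the minima at the two ends of the path at ωB97M-V/def2-TZVP//B3LYP-D3(BJ)/def2-SVP in the gas phase that comes to 3.2 kcal/mol. The calculation also gives a reaction energy in electronic energy between the minima at the two ends of the path at B3LYP-D3(BJ)/def2-SVP in the gas phase that comes to 1.0 kcal/mol. A third figure is a reaction energy in electronic energy between the separate, relaxed molecules of the two sides at ωB97M-V/def2-TZVP//B3LYP-D3(BJ)/def2-SVP in the gas phase that comes to 3.8 kcal/mol. The blind forecast of 2.0 kcal/mol for the reaction energy in electronic energy between the separate, relaxed molecules of the two sides at ωB97M-V/def2-TZVP//B3LYP-D3(BJ)/def2-SVP in the gas phase came out 1.8 kcal/mol too low, which counts as a hit.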